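The two reactions are `CO[C:2](=[O:5])[CH-:8][N+:1]#[C:4]c1ccc(F)cc1>>CO[c:2]1[o:5][c:4](-c2ccc(F)cc2)[n:1][cH:8]1` and `CCC[C:4]#[N+:1][CH-:8][C:2](OC)=[O:5]>>CCC[c:4]1[n:1][cH:8][c:2](OC)[o:5]1`. The two reactions shown share their class: either one, taken from left to right as drawn, is a ring closure of a C-acyl nitrile ylide to an oxazole.

The single change between the two structures is the group on C4: a 4-fluorophenyl ring in the 4-fluorophenyl member, a propyl chain in the propyl member. The left-hand side of each member is the C-acyl nitrile ylide, with a formal negative charge on C8 and a formal positive charge on N1. C8 bears a methyl ester group, whose carbonyl carbon is C2 and whose carbonyl oxygen is O5, and N1 is bonded to C4. The right-hand side of each member is a neutral oxazole with a five-membered ring. The ring atoms, in sequence, are O5, C2, C8, N1 and C4. The one new bond in both members is C4-O5, and no bond between two atoms is gone. C2-O5 drops to a single bond, C8-C2 rises to a double bond, and C4-N1, triple on the left-hand side, is a double bond in the ring. The changed group sits directly on C4, an atom whose bonds change: at the open end of the ylide on the left-hand side, and between N1 and O5 in the ring on the right-hand side. The 4-fluorophenyl group is attached through the ring carbon opposite the fluorine, the propyl group through the end of its chain.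

Reactants and products keep the structures optimised at B3LYP-D3(BJ)/def2-SVP, at whichever level their energy is computed; one definition serves both members: right-hand side less left-hand side, taken between the reactant and the product, each at its lowest located minimum; which member has the lower, that is the more negative, reaction energy is said only for differences above 1.0 kcal/mol; neither the kind of energy nor the medium changes: each number is an electronic reaction energy in the gas phase. At M06-2X/def2-TZVP, -30.2 kcal/mol is computed as the reaction energy of the 4-fluorophenyl member, -25.9 kcal/mol as that of the propyl member; the 4-fluorophenyl member's reaction energy is the lower of the two, by 4.3 kcal/mol. The 4-fluorophenyl member has a reaction energy of -30.7 kcal/mol at ωB97M-V/def2-TZVP, the propyl member one of -27.3 kcal/mol; the difference comes to 3.4 kcal/mol, and the lower value belongs to the 4-fluorophenyl member. The propyl member's reaction energy less the 4-fluorophenyl member's equals the energy of an exchange on paper, in which the propyl member's reaction runs forwards and the 4-fluorophenyl member's backwards. As the level changes, the 4-fluorophenyl member's reaction energy shifts by -0.5 kcal/mol, the propyl member's by -1.4 kcal/mol: the difference goes from +4.3 kcal/mol to +3.4 kcal/mol, a change of 0.9 kcal/mol. In this class, where 40 pairs of 41 reactions are counted, 0.4 kcal/mol is the median size of a difference's change, 1.4 kcal/mol that of a reaction energy's shift; in eight pairs out of ten the change is 1.1 kcal/mol or less; a lower member is named at M06-2X/def2-TZVP in 27 pairs; at ωB97M-V/def2-TZVP that member stays lower in 25, gives way in none, and the call is too close in 2; this pair was itself counted for the class. For one more pair from the class, take the difference as it stands at M06-2X/def2-TZVP and use that value at ωB97M-V/def2-TZVP: eight pairs out of ten stay within 1.1 kcal/mol; of the 27 ranked pairs the ranking survives in 25; one reaction energy alone shifts by 1.4 kcal/mol in the median, at least double the 0.4 kcal/mol of a difference; the accuracy of either level is not what these counts test. For this pair the rule is off by 0.9 kcal/mol, a miss within the 1.1 kcal/mol that covers eight pairs in ten; and the 4-fluorophenyl member keeps the lower reaction energy from M06-2X/def2-TZVP to ωB97M-V/def2-TZVP.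

How often such an estimate holds was counted on some computed cases of the class; for further cases it may hold less often.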